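Which bonds change in the step `CC[N:4](/[CH:5]=[N:1]/C1CCC1)[C:8](C)=O>>CC/[N:4]=[CH:5]/[N:1](C1CCC1)[C:8](C)=O`, and what barrier does the calculation give for it?

C8-N1 has to be made and C8-N4 has to be broken. The step drawn here, read from left to right, is a 1,3-shift of an acyl group between the two nitrogens of an amidine.

The reactant `CC[N:4](/[CH:5]=[N:1]/C1CCC1)[C:8](C)=O` has three groups on N4: an ethyl group, an acetyl group bound through its carbonyl carbon C8, and C5. C5, the carbon between the two nitrogens, bears one hydrogen and is joined to N4 by a single bond and to N1 by a double bond. N1 carries a cyclobutyl group, a ring of four carbons attached through one of them. C8 bears a methyl group and a carbonyl oxygen as well as its bond to N4.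

In the product `CC/[N:4]=[CH:5]/[N:1]([C:8](C)=O)C1CCC1`, the new bond is C8-N1. C8-N4 is lost, N4-C5 rises to a double bond and C5-N1 drops to a single bond. N1 now bears the cyclobutyl group, the acetyl group and C5, while N4 bears the ethyl group and C5.

Gas phase, electronic energies, barriers from the reactant at its lowest located minimum; the geometries come from B3LYP-D3(BJ)/def2-SVP. This step's barrier is 43.1 kcal/mol at M06-2X/def2-TZVP and 41.3 kcal/mol at ωB97M-V/def2-TZVP: it moves by -1.8 kcal/mol. The median move among 86 steps of its class computed alike is -1.8 kcal/mol; eight of ten of those steps lie between -2.2 kcal/mol and -1.4 kcal/mol: this step lies inside that span. For a next step computed alike, put the ωB97M-V/def2-TZVP barrier at the M06-2X/def2-TZVP barrier plus the class's median, allowance 0.4 kcal/mol: in eight of ten cases or more a counted step stayed within the allowance. If nothing is added, this step's barrier at M06-2X/def2-TZVP is 1.8 kcal/mol off the one at ωB97M-V/def2-TZVP; the median puts the sum at 41.3 kcal/mol, a distance of 0.0 kcal/mol: within the allowance. None of the 86 steps counted is this step.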